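`COC/[CH:2]=[CH:3]/[CH:5]=[CH2:8].C1COC([CH:7]=[O:6])O1`

What can be read off the drawing before anything is computed? The aldehyde `[O:6]=[CH:7]C1OCCO1` has a dioxolane ring on its carbonyl carbon C7, and O6 is its oxygen. The diene ends in a methylene, C8, at one terminus and in C2 at the other, and C2 carries the group that varies. In the methoxymethyl member the diene is `C=C/C=C/COC`, and the reaction as drawn is `COC/[CH:2]=[CH:3]/[CH:5]=[CH2:8].C1COC([CH:7]=[O:6])O1>>COC[C@H:2]1[CH:3]=[CH:5][CH2:8][C@H:7](C2OCCO2)[O:6]1`. In the 2-furyl member the diene is `[CH2:8]=[CH:5]/[CH:3]=[CH:2]/c1ccco1`, with the same aldehyde. Two bonds form, C8-C7 and C2-O6, and a six-membered ring closes. The one change stands on an atom that gains a bond: the furan ring is joined directly to C2, while in the other member a saturated carbon sits on C2 and bears the ether oxygen.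

What should that change do? The forecaster reasoned that positive character would develop at C2 while the oxygen closed in. It thought that the conjugated furan ring would delocalize that charge and stabilize the transition state. The forecaster judged that the methoxymethyl group would act as a plain alkyl group and give C2 no such help. The forecaster concluded that the 2-furyl member would have the lower barrier and guessed a figure for the gap.

The barriers first. Unless something else is named, an energy here is an electronic energy at ωB97M-V/def2-TZVP on geometries from B3LYP-D3(BJ)/def2-SVP in the gas phase and a barrier is counted from the separated molecules. The blind forecast that the 2-furyl member would have the lower barrier does not hold: the barrier in electronic energy above the separated molecules at ωB97M-V/def2-TZVP//B3LYP-D3(BJ)/def2-SVP in the gas phase for the 2-furyl member, 17.8 kcal/mol, is higher than that for the methoxymethyl member, 15.4 kcal/mol. The size of the difference comes next. The barrier in electronic energy above the separated molecules at ωB97M-V/def2-TZVP//B3LYP-D3(BJ)/def2-SVP in the gas phase of the methoxymethyl member lies 2.4 kcal/mol below that of the 2-furyl member. The blind forecast of 2.5 kcal/mol for the gap by which the 2-furyl member would lie below the other, both barriers taken in electronic energy above the separated molecules at ωB97M-V/def2-TZVP//B3LYP-D3(BJ)/def2-SVP in the gas phase, came out 4.9 kcal/mol too large.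

Bonds next, and a definition is needed to speak of them. By bond order is meant the Wiberg bond order in the IAO basis, at B3LYP-D3(BJ)/def2-SVP. The bond to question is C2-O6, at the atom that carries the varied group. How does it stand against C8-C7 in each member? At the transition state of the methoxymethyl member, C2-O6 is less advanced than C8-C7, and at the transition state of the 2-furyl member, C2-O6 is less advanced than C8-C7. How far have these bonds come, member against member? The two members are about the same in the mean share of their change in bond order that the two forming bonds have made, the share of its change in bond order that C8-C7 has made and the share of its change in bond order that C2-O6 has made, all at the transition state. Where on the path does the saddle point lie? The transition state is early in both members. How evenly do the two bonds change? The synchronicity at the transition state of the methoxymethyl member, 0.78, is larger than that at the transition state of the 2-furyl member, 0.69. Where does the step end? The reaction energy in electronic energy between the separate, relaxed molecules of the two sides at ωB97M-V/def2-TZVP//B3LYP-D3(BJ)/def2-SVP in the gas phase for the 2-furyl member, -29.2 kcal/mol, is higher than that for the methoxymethyl member, -31.7 kcal/mol. One last question: what do the barriers come to on the method that supplied the geometries? The barrier in electronic energy above the separated molecules at B3LYP-D3(BJ)/def2-SVP in the gas phase for the 2-furyl member, 11.4 kcal/mol, is higher than that for the methoxymethyl member, 8.4 kcal/mol.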